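`C[C:6]1(C)[C:8](C(F)F)=[CH:3][CH2:9][S:4]1(=O)=O>>C[C:6](C)=[C:8](C(F)F)[CH:3]=[CH2:9].O=[S:4]=O`

`C[C:6]1(C)[C:8](C2CC2)=[CH:3][CH2:9][S:4]1(=O)=O>>C[C:6](C)=[C:8](C1CC1)[CH:3]=[CH2:9].O=[S:4]=O`

Each of the two reactions drawn here, read from left to right, is a cheletropic loss of sulfur dioxide from a 3-sulfolene to a diene.

The difluoromethyl member and the cyclopropyl member share one five-membered ring of four carbon atoms and one sulfur atom, and the sulfur atom carries two oxygen atoms. Round the ring, S4 is bonded to C6, which bears two methyl groups; C6 is bonded to C8; C8 carries a double bond to C3; C3 is bonded to the methylene carbon C9; and C9 is bonded back to S4. In both reactions C6-S4 and C9-S4 break, S4 departs with its two oxygen atoms, and the ring is open. C6-C8 rises to a double bond, C3-C9 rises to a double bond, and C8-C3 drops to a single bond. The one group that is changed stands on C8: a difluoromethyl group in the difluoromethyl member, a cyclopropyl group in the cyclopropyl member. C8 holds no bond to S4; it is next to C6, which loses its bond to S4, and the two ring bonds of C8 change order. The products of each reaction are sulfur dioxide and an open-chain diene that carries the changed group on C8 and the two methyl groups on C6.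

Each structure is the one optimised at B3LYP-D3(BJ)/def2-SVP, whatever the level of its energy; the two barriers have the same kind of zero: the reactant at its lowest located minimum; at 1.0 kcal/mol or less a gap counts as too close to call; the kind of energy and the medium stay the same throughout: electronic energy, in the gas phase.

The difluoromethyl member comes to a barrier of 23.2 kcal/mol at B3LYP-D3(BJ)/def2-SVP, the cyclopropyl member to one of 21.8 kcal/mol; between the two lies a gap of 1.4 kcal/mol, the cyclopropyl member being the lower.

The barriers at B3LYP-D3(BJ)/def2-TZVP are 27.4 kcal/mol for the difluoromethyl member and 27.3 kcal/mol for the cyclopropyl member: the two lie 0.1 kcal/mol apart, too close to call.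

The change from B3LYP-D3(BJ)/def2-SVP to B3LYP-D3(BJ)/def2-TZVP moves the difluoromethyl member's barrier by +4.2 kcal/mol and the cyclopropyl member's by +5.5 kcal/mol; taken as the cyclopropyl member's barrier less the difluoromethyl member's, the gap is -1.4 kcal/mol at B3LYP-D3(BJ)/def2-SVP and -0.1 kcal/mol at B3LYP-D3(BJ)/def2-TZVP, a move of 1.3 kcal/mol.

Among 443 counted pairs that 300 reactions of the class form, barriers move by 4.9 kcal/mol in the median, gaps by 0.5 kcal/mol, each taken without its sign; in eight of ten pairs the gap moves by 1.2 kcal/mol at most; of the 268 pairs whose gap is called at B3LYP-D3(BJ)/def2-SVP, the order at B3LYP-D3(BJ)/def2-TZVP is the same in 224, the reverse in none and too close to call in 44; the class's count takes in this pair too.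

Turning to a further pair of the class, the gap at B3LYP-D3(BJ)/def2-TZVP is usually found within 1.2 kcal/mol of the gap at B3LYP-D3(BJ)/def2-SVP; against a gap's 0.5 kcal/mol, a barrier's own median move is 4.9 kcal/mol: twice as much or more; these numbers are on the change of level alone, not on how true either level is.

Here the gap moves by 1.3 kcal/mol, which is beyond the allowance of 1.2 kcal/mol; the cyclopropyl member has the lower barrier at B3LYP-D3(BJ)/def2-SVP; at B3LYP-D3(BJ)/def2-TZVP the two are too close to call.

How often such an estimate holds was counted on some computed cases of the class; for further cases it may hold less often.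

The barriers are better taken from ωB97M-V/def2-TZVP, which on the same geometries gives 37.0 kcal/mol for the difluoromethyl member and 37.1 kcal/mol for the cyclopropyl member.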